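Two bonds have to be made in `[CH2:6]=[S+:4][O-:1].O=C(C(F)(F)F)[C:3]1=[CH:8]CCC1>>O=C(C(F)(F)F)[C@@:3]12CCC[C@@H:8]1[O:1][S:4][CH2:6]2`: C6-C3 and O1-C8. Look at what they join. C6 is a methylene end, O1 is an oxygen end, and S4 is the atom between them, while C3 and C8 are the two carbons of the double bond in the ring of the other molecule. C3-C8 drops to a single bond, and C6-S4 drops to a single bond as well. The new ring holds C3, C6, S4, O1 and C8, five atoms, and the carbonyl group that carries the trifluoromethyl group stays on C3.

The step drawn here, read from left to right, is a 1,3-dipolar cycloaddition of a sulfine (a thiocarbonyl oxide) to an alkene. The ring that holds the reacting double bond sits under the dipole's middle atom, and the group on that ring's reacting carbon points away from that atom.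

So what do you want to know? How high is the saddle point, and how many numbers can that one point carry? Let us fix the convention. Energies are given in electronic energy at ωB97M-V/def2-TZVP//B3LYP-D3(BJ)/def2-SVP in the gas phase, unless something else is named, and a barrier is counted from the separated molecules.

Begin with the electronic energy, where the calculation finds a barrier in electronic energy above the separated molecules at ωB97M-V/def2-TZVP//B3LYP-D3(BJ)/def2-SVP in the gas phase that comes to 17.1 kcal/mol. What happens once you count the zero-point energy? You now have a barrier in electronic energy with zero-point energy above the separated molecules at ωB97M-V/def2-TZVP//B3LYP-D3(BJ)/def2-SVP in the gas phase that comes to 18.8 kcal/mol. As a shift, going from electronic energy to electronic energy with zero-point energy at B3LYP-D3(BJ)/def2-SVP in the gas phase raises the barrier, counted from the separated molecules, by 1.7 kcal/mol.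

Enthalpy is the next kind. The enthalpy of activation is the difference in enthalpy between the saddle point and the separated reactants at a given temperature. For this step you get a barrier in enthalpy above the separated molecules at ωB97M-V/def2-TZVP//B3LYP-D3(BJ)/def2-SVP in the gas phase that comes to 18.0 kcal/mol. And as a shift? Going from electronic energy to enthalpy at B3LYP-D3(BJ)/def2-SVP in the gas phase moves the barrier, counted from the separated molecules, by 0.9 kcal/mol, which counts as about the same.

Now turn to free energy. With harmonic modes, the step has a barrier in free energy (harmonic, 1 atm) above the separated molecules at ωB97M-V/def2-TZVP//B3LYP-D3(BJ)/def2-SVP in the gas phase that comes to 32.3 kcal/mol. Measured as a shift, going from electronic energy to free energy (harmonic, 1 atm) at B3LYP-D3(BJ)/def2-SVP in the gas phase raises the barrier, counted from the separated molecules, by 15.2 kcal/mol.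

What does the treatment of the low modes do? With that treatment changed, you arrive at a barrier in free energy (low modes after Grimme, 1 atm) above the separated molecules at ωB97M-V/def2-TZVP//B3LYP-D3(BJ)/def2-SVP in the gas phase that comes to 32.4 kcal/mol.

The standard state comes last. Keep the harmonic modes and change the standard state, and the calculation has a barrier in free energy (harmonic, 1 M) above the separated molecules at ωB97M-V/def2-TZVP//B3LYP-D3(BJ)/def2-SVP in the gas phase that comes to 30.4 kcal/mol. Change both, and you land on a barrier in free energy (low modes after Grimme, 1 M) above the separated molecules at ωB97M-V/def2-TZVP//B3LYP-D3(BJ)/def2-SVP in the gas phase that comes to 30.6 kcal/mol.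

Where does the step lead? The path has a reaction energy in electronic energy between the minima at the two ends of the path at B3LYP-D3(BJ)/def2-SVP in the gas phase that comes to -31.4 kcal/mol. It also has a reaction energy in electronic energy between the minima at the two ends of the path at ωB97M-V/def2-TZVP//B3LYP-D3(BJ)/def2-SVP in the gas phase that comes to -26.7 kcal/mol.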